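Take `N#C[C@@H:5]1[C:7](=O)[CH:1]=[C:6]1Br>>N#C/[CH:5]=[C:6](/Br)[CH:1]=[C:7]=O` and ask which bonds have to be made and broken between the labelled atoms: the ones to name are C7-C5, C7-C1, C6-C5 and C1-C6. As drawn, from left to right, this step is an electrocyclic ring opening of a cyclobutenone to a vinylketene.

What is the reactant? Read its ring off the drawing: four carbons, joined in the order C5, C7, C1, C6 and back to C5. C7 is the carbonyl carbon and carries the oxygen. C1 bears one hydrogen and is double-bonded to C6, and C6 bears the bromine. C5 is the saturated ring atom: it holds one hydrogen and the cyano group, and the drawing gives it a defined configuration.

Which bond is lost? C7-C5 breaks. Does any new bond join two atoms that were apart? You will find none in the drawing, and each remaining change is a change of order between neighbours that stay bonded. Take them one at a time. C7-C1 rises to a double bond. C6-C5 rises to a double bond. C1-C6 drops to a single bond.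

What do you have now? The ring is gone, and an open chain of four carbons runs from C5 to C7. C7 now bears its oxygen and a double bond to C1, which makes the ketene end of the chain, and C5 is now a doubly bonded carbon with no stereocentre. The cyano group, the bromine and the two hydrogens stay on their carbons, and none of their bonds changes as drawn.

B3LYP-D3(BJ)/def2-SVP, gas phase, for energies, geometries and harmonic frequencies alike; in this class one molecule passes through the saddle point, and both barriers count from the reactant at its lowest located minimum. Added here is the change in zero-point energy, the energy that a molecule's vibrations keep even at absolute zero. This reaction's barrier: 19.2 kcal/mol in electronic energy, 17.7 kcal/mol with zero-point energy; the correction is -1.5 kcal/mol. 606 reactions of the class are counted: their median correction is -1.7 kcal/mol, and four of five run from -1.9 kcal/mol to -1.5 kcal/mol. Taking 1.7 kcal/mol off the electronic barrier of each of these reactions gave the one with zero-point energy to within 0.2 kcal/mol in at least four cases in five: the margin to keep. Here: 19.2 kcal/mol less 1.7 kcal/mol leaves 17.5 kcal/mol, against 17.7 kcal/mol computed: 0.2 kcal/mol apart, inside the margin.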